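`COc1ccc([C:1]2=[CH:7][C@H:3](C)[S:2](=O)(=O)[CH2:5]2)cc1>>COc1ccc([C:1](/[CH:7]=[CH:3]/C)=[CH2:5])cc1.O=[S:2]=O`

`CC(=O)OC[C:1]1=[CH:7][C@H:3](C)[S:2](=O)(=O)[CH2:5]1>>CC(=O)OC[C:1](/[CH:7]=[CH:3]/C)=[CH2:5].O=[S:2]=O`

Read from left to right, both reactions drawn here are of one class: each is a cheletropic loss of sulfur dioxide from a 3-sulfolene to a diene.

The single change between the two structures is the group on C1: a 4-methoxyphenyl ring in the 4-methoxyphenyl member and an acetoxymethyl group in the acetoxymethyl member. In the 4-methoxyphenyl member a ring carbon of the substituent is bonded directly to C1, with the methoxy group para to that carbon. In the acetoxymethyl member a methylene carbon links C1 to the ester oxygen. The rest of the two reactants is the same. Each reactant has a five-membered ring of one sulfur atom and four carbon atoms, and the sulfur carries two oxygen atoms. Around the ring, S2 is bonded to C3 and C5, C3 to C7, C7 to C1 and C1 to C5. The ring double bond is C7-C1, and C3 bears a methyl group. In both reactions two bonds break, C3-S2 and C5-S2, and S2 leaves with its two oxygen atoms. C3-C7 rises to a double bond, C1-C5 rises to a double bond, and C7-C1 drops to a single bond. The changed group therefore stands on C1, an atom that keeps its three neighbours, and directly next to C5, which loses its bond to S2. C7 separates C1 from C3, the other carbon that loses a bond to S2. The products of each reaction are sulfur dioxide and a diene with the carbon chain C5, C1, C7, C3: C5 is a terminal methylene, C1 carries the changed group, and C3 carries the methyl group.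

Gaps of 1.0 kcal/mol or less are left uncalled; electronic energy and the level B3LYP-D3(BJ)/def2-SVP apply to every barrier here; one set of geometries, from the gas phase, serves both media; a barrier means, for both members, the height above the reactant at its lowest located minimum.

The 4-methoxyphenyl member's barrier stands at 19.6 kcal/mol and the acetoxymethyl member's at 16.2 kcal/mol in the gas phase, a gap of 3.4 kcal/mol with the acetoxymethyl member as the lower.

For the 4-methoxyphenyl member the barrier in a conductor-like polarizable continuum model of acetonitrile is 19.8 kcal/mol, for the acetoxymethyl member it is 18.6 kcal/mol; the acetoxymethyl member's is the lower by 1.2 kcal/mol.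

Set against the gas phase, the conductor-like model of acetonitrile moves the 4-methoxyphenyl member's barrier by +0.2 kcal/mol and the acetoxymethyl member's by +2.4 kcal/mol; the acetoxymethyl member's barrier less the 4-methoxyphenyl member's makes a gap of -3.4 kcal/mol before the change and of -1.2 kcal/mol after, a move of 2.2 kcal/mol.

With 397 pairs of 293 reactions of this class counted, the sizes of the moves have these medians: 0.9 kcal/mol for a barrier, 0.7 kcal/mol for a gap; for eight of ten gaps the move is 1.5 kcal/mol or less; the order that is called in the gas phase, in 225 pairs, stands in the conductor-like model of acetonitrile in 173, is turned round in 1 and is too close to call in 51; the count takes in this pair too.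

If a further pair of this class is in question, carry the gap over from the gas phase to the conductor-like model of acetonitrile unchanged and allow 1.5 kcal/mol, which covers eight cases of ten; a barrier by itself moves by 0.9 kcal/mol in the median, more than a gap (0.7 kcal/mol) but less than twice as far; the 1.5 kcal/mol comes from the spread of the gaps' moves and says nothing of the error of the continuum model.

This pair's gap moves by 2.2 kcal/mol, beyond the allowance of 1.5 kcal/mol; the order of the two holds, with the acetoxymethyl member the lower in the gas phase as in the conductor-like model of acetonitrile.

How often such an estimate holds was counted on some computed cases of the class; for further cases it may hold less often.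

On the same geometries the more reliable ωB97M-V/def2-TZVP gives gas-phase barriers of 32.5 kcal/mol for the 4-methoxyphenyl member and 30.7 kcal/mol for the acetoxymethyl member. In acetonitrile, by the same solvent shifts as above, they become 32.7 kcal/mol for the 4-methoxyphenyl member and 33.1 kcal/mol for the acetoxymethyl member, so there the two barriers are too close to rank.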